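Two bonds have to break in `O=[C:6]1[CH2:2][C@H:4](c2c(F)c(F)c(F)c(F)c2F)[O:8]1>>O=[C:6]=[O:8].Fc1c(F)c(F)c([CH:4]=[CH2:2])c(F)c1F`: C2-C6 and C4-O8. No new link has to be made between atoms that were apart. C2-C4 rises to a double bond, and O8-C6 rises to a double bond. That is the whole bookkeeping for the skeleton.

Look at the starting material: a four-membered cyclic ester. Going round the ring from the carbonyl carbon C6, you meet the methylene carbon C2, then C4, then the ring oxygen O8, which is bonded back to C6. C6 also carries the carbonyl oxygen, which stands outside the ring. C4 carries one hydrogen and the pentafluorophenyl group, and it is the one stereocentre in the molecule.

The two bonds that break share no atom, so the ring comes apart into two fragments. One fragment holds C6 with both its oxygens: that is carbon dioxide, with O8 now doubly bonded to C6 alongside the old carbonyl oxygen. The other fragment holds C2 and C4, now a vinyl group on the aryl ring, and that makes the second product pentafluorostyrene, `[CH2:2]=[CH:4]c1c(F)c(F)c(F)c(F)c1F`. C2 ends up as the methylene end of the alkene, and C4 as the alkene carbon bearing the aryl ring. C4 keeps its hydrogen and C2 keeps both of its hydrogens, so no hydrogen moves anywhere. The aryl ring with its five fluorines is drawn the same on both sides of the arrow. C4 is a stereocentre in the starting material and an alkene carbon in the product, so the chirality is gone once the ring is open. One molecule goes in and two come out, with no reagent and no partner involved.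

How high is the pass between the ring and the two fragments?

No structure was relaxed in a solvent: each number there rests on single points at the gas-phase geometries and is set against the gas phase; energies are electronic, at B3LYP-D3(BJ)/def2-SVP, the barrier counted from the minimum at the reactant end of the path; 0.5 kcal/mol or less counts as about the same.

For this split of the ring the calculation gives a barrier of 34.1 kcal/mol in the gas phase.

In the conductor-like model acetonitrile lowers the barrier by 3.7 kcal/mol and toluene lowers it by 1.9 kcal/mol.

In SMD acetonitrile lowers the barrier by 3.2 kcal/mol and toluene lowers it by 1.4 kcal/mol.

For each solvent the two continuum models, the conductor-like one and SMD, give barriers within 0.5 kcal/mol of each other.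

Charges are IAO charges.

The labelled atoms are C2, the methylene carbon; C4, the ring carbon bearing the aryl group; C6, the carbonyl carbon; and O8, the ring oxygen: C2-C6 and C4-O8 break, and C2-C4 and O8-C6 each rise to a double bond.

Signs aside, the labelled atoms bear 0.23 e more charge at the transition state than at the reactant end of the path.

Of every 100 steps computed alike whose labelled atoms bear over 0.10 e more charge, signs aside, at the transition state, acetonitrile in the conductor-like model lowers the barrier in 64, leaves it about the same in 21 and raises it in 15: this step is one of the 64 with the lower barrier; in SMD acetonitrile lowers this step's barrier. This step's gas-phase barrier is better taken from ωB97M-V/def2-TZVP, which on the same geometries gives 41.4 kcal/mol.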